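Question: for the step `[Cl:3][C:7][Cl:5].FC[C:2]#[CH:9]>>FC[C:2]1=[CH:9][C@:7]1([Cl:3])[Cl:5]`, which bonds have to be made and broken, what sits at the reacting atoms, and how far does the barrier of this step differ between two kinds of calculation on one set of geometries?

As drawn, from left to right, this step is an addition of a singlet carbene to an alkyne (a cyclopropene forms).

The bonds to be made are C7-C9 and C7-C2. Nothing has to be broken: every atom of both reactants stays in the product. C9-C2 drops to a double bond.

The carbene partner is dichlorocarbene: one carbon, C7, bonded to two chlorine atoms, Cl3 and Cl5, and to nothing else. As drawn, C7 has two bonds. The other partner is a terminal alkyne of three carbons, with its triple bond between C2 and C9. C9 is the terminal carbon and bears one hydrogen. C2 is the inner carbon and bears a fluoromethyl group, a methylene carbon with one fluorine atom on it. The carbon-fluorine bond and the two hydrogens of that methylene carbon stand apart from the bonds that change. No atom in the reaction as drawn carries a formal charge. Both new bonds run from the same atom, C7, to the two carbons of the triple bond.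

New in the product is a three-membered ring of C2, C9 and C7, and the double bond C9-C2 lies in that ring. C7 now has four bonds: to C2, C9, Cl3 and Cl5. C2 keeps the fluoromethyl group and C9 its hydrogen.

The geometries come from B3LYP-D3(BJ)/def2-SVP; the barriers, electronic energies in the gas phase, count from the complex of the two partners. A complex of the two molecules lies 4.9 kcal/mol below them at B3LYP-D3(BJ)/def2-SVP, and the saddle point 2.0 kcal/mol below them: counted from the separated molecules the barrier would be negative, so the barriers here count from the complex. Keep basis-set superposition in mind: with a double-zeta basis, partners that sit close use each other's basis functions, so the complex and the saddle point both come out a few kcal/mol too low relative to the separated molecules. At B3LYP-D3(BJ)/def2-SVP this step's barrier is 2.9 kcal/mol, at ωB97M-V/def2-TZVP 6.8 kcal/mol: a move by +3.9 kcal/mol. For that change the class's median is +3.5 kcal/mol over 111 steps computed alike; eight of ten lie between +2.4 kcal/mol and +5.5 kcal/mol; this step lies inside that span. A next step of this class computed alike: its barrier at B3LYP-D3(BJ)/def2-SVP plus the class's median, give or take 2.0 kcal/mol, is what to expect at ωB97M-V/def2-TZVP: it held in eight of ten or more of these steps. On this step itself 2.9 kcal/mol with the median added gives 6.4 kcal/mol, 0.4 kcal/mol from the 6.8 kcal/mol at ωB97M-V/def2-TZVP: within that allowance; without the median added the miss is 3.9 kcal/mol; this step is itself among the 111 steps counted.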